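`C[C:3]([CH3:6])=[C:8](C)[C:9](c1cccc(C(F)(F)F)c1)=[O:7]`

The carbonyl carbon C9 bears O7 and an aryl ring with a trifluoromethyl group in its meta position, and on its other side it is joined to C8. C8 carries a methyl group and is double-bonded to C3. C3 in turn bears two methyl groups, and one of them, C6, holds the hydrogen H6 that moves. The reaction as drawn is `C[C:3]([CH3:6])=[C:8](C)[C:9](c1cccc(C(F)(F)F)c1)=[O:7]>>C[C:3](=[CH2:6])/[C:8](C)=[C:9](/c1cccc(C(F)(F)F)c1)[OH:7]`. As drawn, from left to right, this step is a [1,5] sigmatropic shift of hydrogen from a methyl group, cis to the carbonyl group, to the oxygen of an enone or enal, giving a dienol. H6-C6 breaks and H6-O7 forms. In the drawn structures C3-C8 drops to a single bond, C6-C3 rises to a double bond, C8-C9 rises to a double bond and C9-O7 drops to a single bond. The aryl ring and its trifluoromethyl group are drawn alike on both sides.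

From the structures one would expect a hydrogen moving between carbon and oxygen across a cyclic array of atoms to pass through a single transition state and no intermediate. The forecaster reasoned that exchanging a carbonyl for an enol double bond would cost energy, and that the step would be uphill. The forecaster concluded that the transition state should therefore lie late. The forecaster argued that the carbon-hydrogen bond would have to stretch before the oxygen could accept the hydrogen, so that H6-C6 would change before H6-O7. The forecaster thought that the methyl groups on C3 and C8 would twist the reactant out of full conjugation, and it judged that this would help the barrier only slightly.

For the calculation, the level is B3LYP-D3(BJ)/def2-SVP in the gas phase, the energies are given in electronic energy and a barrier is counted from the minimum at the reactant end of the path, unless something else is named. By bond order is meant the Wiberg bond order in the IAO basis, by charge the IAO charge. On the climb the atoms to read are H6, C6 and O7. At 24% of the stretch of the path in which the bonds change, the electronic energy at B3LYP-D3(BJ)/def2-SVP in the gas phase is 18.5 kcal/mol above the minimum at the reactant end of the path, with H6-O7 at 1.59 Å (bond order 0.12), H6-C6 at 1.12 Å (0.78).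

Where does the transition state lie? 44% of the stretch of the path in which the bonds change lies before the transition state. The blind forecast that the transition state would be late does not hold: the two forming and breaking bonds have made 53% of their change in bond order at the transition state, on average: by that measure (under 40% early, over 60% late) it is central; where it lies on the way, in per cent of the stretch, is another measure.

How high does the transition state stand? The calculation gives a barrier of 32.3 kcal/mol at ωB97M-V/def2-TZVP//B3LYP-D3(BJ)/def2-SVP in the gas phase, in electronic energy, above the minimum at the reactant end of the path. Beside it stands a barrier of 28.1 kcal/mol at B3LYP-D3(BJ)/def2-SVP in the gas phase, in electronic energy, above the minimum at the reactant end of the path. The blind forecast of 38.0 kcal/mol for the barrier in electronic energy above the minimum at the reactant end of the path at B3LYP-D3(BJ)/def2-SVP in the gas phase lies 9.9 kcal/mol over the calculated value. Now the shape of the profile. The blind forecast that the path would run in one stage holds: the path runs in one stage.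

Do H6-C6 and H6-O7 change in one motion or one after the other? At the transition state, H6-C6 and H6-O7 are about equally far along. H6-C6 has made half of its change by 42% of the stretch of the path in which the bonds change, and H6-O7 has made half of its change by 44% of that stretch. The blind forecast that H6-C6 would change before H6-O7 along the path stays open: the calculation does not settle it.

On the descent, the bonds to read are again H6-O7 and H6-C6. At 97% of the stretch of the path in which the bonds change, the electronic energy at B3LYP-D3(BJ)/def2-SVP in the gas phase is 15.7 kcal/mol above the minimum at the reactant end of the path, with H6-O7 at 0.98 Å (bond order 0.76), H6-C6 at 1.86 Å (0.07). At 97% of that stretch the path is not yet at its end: the energy there lies 4.6 kcal/mol above the minimum at the product end of the path. The step carries an 11.1 kcal/mol reaction energy at B3LYP-D3(BJ)/def2-SVP in the gas phase, in electronic energy, between the minima at the two ends of the path.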